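In `CCC[S:3][O:2][CH2:1][C:9]#[CH:8]>>CCC[S@:3]([CH:8]=[C:9]=[CH2:1])=[O:2]`, the bond to be made is C8-S3 and the bond to be broken is C1-O2. As drawn, from left to right, this step is a [2,3]-sigmatropic rearrangement of a propargylic sulfenate to an allenyl sulfoxide. The reactant is an open chain. A propyl group stands on the divalent sulfur S3, and S3 is singly bonded to O2. O2 is singly bonded to the methylene carbon C1, and C1 is attached to the alkyne carbon C9, whose triple bond runs to the terminal carbon C8. The new bond joins the two ends of the five-atom chain S3, O2, C1, C9, C8. In the product, S3 carries the propyl group, O2 and C8, and the drawing specifies its configuration. O2-S3 rises to a double bond, and C9-C1 rises to a double bond. C8-C9, a triple bond in the reactant, is a double bond in the product. C9 is the central carbon of the allene, C8 bears one hydrogen and S3, and C1 is a terminal methylene end. The geometries come from B3LYP-D3(BJ)/def2-SVP and stay the same at both levels; the comparison is of electronic energies in the gas phase; reaction energies are differences between the reactant and the product, each at its lowest located minimum. This step's reaction energy is 4.7 kcal/mol at B3LYP-D3(BJ)/def2-SVP and -8.8 kcal/mol at B3LYP-D3(BJ)/def2-TZVP: the reaction energy shifts by -13.5 kcal/mol; the reaction energy's sign turns between the two levels. In this class, with 89 steps counted, the shift has its median at -11.8 kcal/mol; -12.8 kcal/mol to -11.3 kcal/mol holds eight of ten; among those counted, this step lies under that span. For a further step in this class, take 11.8 kcal/mol off its reaction energy at B3LYP-D3(BJ)/def2-SVP to estimate the one at B3LYP-D3(BJ)/def2-TZVP, with a margin of 1.0 kcal/mol (how far the span above reaches from its median); that margin is on the change of level alone. This step by the rule: 4.7 kcal/mol less 11.8 kcal/mol comes to -7.1 kcal/mol; at B3LYP-D3(BJ)/def2-TZVP the calculation gives -8.8 kcal/mol; the difference, 1.7 kcal/mol, is outside the margin.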